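`N#C[C:8]([C:1]1=[C:2]([CH3:6])CCC1)=[O:7]>>N#C/[C:8](=[C:1]1\CCC[C:2]1=[CH2:6])[OH:7]`

`CC(C)[C:8]([C:1]1=[C:2]([CH3:6])CCC1)=[O:7]>>CC(C)/[C:8](=[C:1]1\CCC[C:2]1=[CH2:6])[OH:7]`

Read from left to right, both reactions drawn here are of one class: each is a [1,5] sigmatropic shift of hydrogen from a methyl group, cis to the carbonyl group, to the oxygen of an enone or enal, giving a dienol.

The single change between the two structures is the group on C8: a cyano group in the cyano member, an isopropyl group in the isopropyl member. The rest of the drawing is common to both. Each reactant contains a five-membered carbocycle with a ring double bond between C1 and C2. C2 bears the methyl carbon C6, and C1 bears the carbonyl carbon C8, whose oxygen is O7. In both reactions H6 passes from C6 to O7: H6-O7 forms and H6-C6 breaks. In the same step, C6-C2 rises to a double bond, C1-C8 rises to a double bond, C2-C1 drops to a single bond and C8-O7 drops to a single bond. The changed group sits on C8, an atom that neither forms nor breaks a bond as drawn. C8 stands directly next to O7, the atom that takes up H6. Each product is a dienol with its five-membered ring intact, a methylene end at C6 and a hydroxyl group at O7, and C8 still carries the cyano or isopropyl group.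

For either member a barrier is the height above the reactant at its lowest located minimum; all barriers here come from one level, B3LYP-D3(BJ)/def2-SVP, in the gas phase; both kinds of energy rest on the geometries computed at B3LYP-D3(BJ)/def2-SVP, and the harmonic frequencies are computed there too; which barrier is the lower is said only for gaps over 1.0 kcal/mol; for the free energies every molecule counts as an ideal gas at 1 atm and 298.15 K.

The cyano member comes to a barrier of 28.1 kcal/mol in electronic energy, the isopropyl member to one of 29.2 kcal/mol; the gap is 1.1 kcal/mol, and the lower barrier is the cyano member's.

The barriers in free energy are 26.9 kcal/mol for the cyano member and 27.6 kcal/mol for the isopropyl member, a gap of 0.7 kcal/mol: too close to call.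

Between electronic energy and free energy the two barriers move by -1.2 kcal/mol (the cyano member) and -1.6 kcal/mol (the isopropyl member); the gap, the isopropyl member's barrier less the cyano member's, goes from +1.1 kcal/mol to +0.7 kcal/mol: a move of 0.4 kcal/mol.

Across 93 counted pairs of 86 reactions in this class, the same change of the kind of energy moves a barrier by 1.5 kcal/mol in the median and a pair's gap by 0.3 kcal/mol, sizes without sign; eight of ten gaps move by 0.6 kcal/mol or less; among the 36 pairs with a called gap in electronic energy the order is the same in free energy for 28, the other way round for none and too close to call for 8; this pair is one of those counted.

For a further pair of this class, the gap in free energy is usually found within 0.6 kcal/mol of the gap in electronic energy; the barriers themselves move at least twice as far: 1.5 kcal/mol in the median against 0.3 kcal/mol; how true the harmonic treatment is lies outside these numbers.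

With 0.4 kcal/mol, the move of this pair's gap lies within the allowance of 0.6 kcal/mol; the order of the two is called in electronic energy and too close to call in free energy.

How often such an estimate holds was counted on some computed cases of the class; for further cases it may hold less often.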